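On seeing the two structures, the forecaster thought of a ring closure in which both new bonds would be made in a single event. What can be read off the drawings is plain enough. Partner A is `[CH2:5]=[N+:9]([O-:6])CC(=O)OC`, which bears C5, O6 and N9, and partner B is `[CH:7]#[C:4]C`, which bears C4 and C7. The whole change is `COC(=O)C[N+:9](=[CH2:5])[O-:6].C[C:4]#[CH:7]>>COC(=O)C[N:9]1[CH2:5][CH:7]=[C:4](C)[O:6]1`. In the product `COC(=O)C[N:9]1[CH2:5][CH:7]=[C:4](C)[O:6]1` a ring of five atoms has closed. C5-C7 forms and O6-C4 forms. The triple bond C7-C4 drops to a double bond, and the double bond C5-N9 drops to a single bond. C5 carries only hydrogens, C7 is the end of the alkyne that carries a hydrogen, and C4 carries the methyl group. The ester group sits on a methylene carbon next to N9.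

The forecaster reasoned that C5 should be the open end of its molecule, mistook it for the nucleophilic end, which in a nitrone is the oxygen, and thought that C5 would pair readily with the unsubstituted alkyne carbon. It expected the bond between these two carbons to be the shorter one at the saddle point. The forecaster argued that the methyl group would hold back the bond from oxygen to its carbon, so that this contact should still be the longer of the two. The forecaster judged that the ester group would do little to the barrier, since it thought the group too remote to conjugate with the reacting atoms. A terminal alkyne was thought to be a weak reaction partner of its kind, and the forecaster assumed that bringing two molecules together would cost entropy as well. The forecaster pictured both contacts as still long and the alkyne as only slightly bent, so it expected an early transition state.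

Now to the optimised saddle point, where the reacting atoms form a ring of five atoms, and the path runs in one stage. The carbon-carbon contact comes out as C5-C7 at 2.18 Å at the transition state. The forecast of 2.20 Å for C5-C7 was 0.02 Å too long, which counts as a hit. At the end of the reaction the same pair stands as C5-C7 at 1.51 Å at the product end of the path. The contact from oxygen is found as O6-C4 at 2.20 Å at the transition state. On this distance, the forecast of 2.40 Å for O6-C4 was 0.20 Å too long. In the finished ring the calculation has O6-C4 at 1.37 Å at the product end of the path.

Lengths alone do not tell how much bonding is there, and for that a convention is needed: the charges are IAO charges and the bond orders are of Wiberg's kind, in the IAO basis, at B3LYP-D3(BJ)/def2-SVP. By that count, the bond order of C5-C7 at the transition state, 0.35, is larger than that of O6-C4, 0.27. The old multiple bonds are still recognisable, with a bond order of 2.51 for C7-C4 at the transition state and a bond order of 1.39 for C5-N9. Measured against the whole change, the two forming bonds have made 29% of their change in bond order on average. As to where the saddle point lies along the way, the blind forecast that the transition state would be early holds: this is an early transition state.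

What does it cost to get there? A word on bookkeeping comes before any energy: the level is ωB97M-V/def2-TZVP//B3LYP-D3(BJ)/def2-SVP in the gas phase and the energies are given in free energy (low modes after Grimme, 1 M), unless something else is named; a barrier is counted from the separated molecules. Bending the two molecules into the shapes they have at the saddle point has a price, and the electronic distortion energy of partner B at B3LYP-D3(BJ)/def2-SVP in the gas phase, 8.6 kcal/mol, is smaller than that of partner A, 13.4 kcal/mol. Against this stands an electronic interaction energy of -16.6 kcal/mol between the two distorted partners at the transition state at B3LYP-D3(BJ)/def2-SVP in the gas phase. The surroundings matter too, as going from the gas phase to the SMD (solvation model based on density) continuum model of toluene at B3LYP-D3(BJ)/def2-SVP, in electronic energy, raises the barrier, counted from the separated molecules, by 2.2 kcal/mol. The product side of the balance is a -39.3 kcal/mol reaction energy in free energy (low modes after Grimme, 1 M) between the separate, relaxed molecules of the two sides at ωB97M-V/def2-TZVP//B3LYP-D3(BJ)/def2-SVP in the gas phase. The choice of functional moves the answer: on the geometries optimised at B3LYP-D3(BJ)/def2-SVP, the saddle point's and those of the minima on both sides, the barrier in free energy (low modes after Grimme, 1 M) above the separated molecules in the gas phase comes to 17.3 kcal/mol at B3LYP-D3(BJ)/def2-SVP, 21.6 kcal/mol at M06-2X/6-311+G(d,p), 23.3 kcal/mol at M06-2X/def2-TZVP, 24.7 kcal/mol at ωB97X-D/def2-TZVP and 22.6 kcal/mol at ωB97M-V/def2-TZVP. For the climb itself, the blind forecast of 27.0 kcal/mol for the barrier in free energy (low modes after Grimme, 1 M) above the separated molecules at ωB97M-V/def2-TZVP//B3LYP-D3(BJ)/def2-SVP in the gas phase was 4.4 kcal/mol too high.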